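The bonds to be made and broken are named by the atom labels of `[H]/N=[C-:3]/[NH+:4]=[C:2](/C)[CH:7](C)[CH3:1]>>[H]/N=[C:3](/[NH:4]/[C:2](C)=[CH:7]\C)[CH3:1]`. A carbon-carbon bond forms, a carbon-carbon bond breaks, a carbon-carbon single bond becomes a double bond and a carbon-nitrogen double bond becomes a single bond: this step and the other members of its class, steps that start from one molecule, taken from a public data set and computed anew, share this pattern of bonds. The sorting looks at the changing bonds and at which of them share an atom, at nothing beyond in the molecule; the members hold up to 9 non-hydrogen atoms.

C1-C3 forms and C1-C7 breaks, and C1 is the carbon that changes partners. The reactant is one open chain with two formal charges of opposite sign on neighbouring atoms. C3 bears the negative charge; it is doubly bonded to an unlabelled nitrogen that carries one hydrogen, and singly bonded to N4. N4 bears the positive charge and one hydrogen, and it is doubly bonded to C2. C2 carries a methyl group and is singly bonded to C7. C7 is a branching carbon: it bears one hydrogen, a methyl group and C1, itself a methyl carbon. As drawn, the chain between the two ends of the move runs from C7 over C2 and N4 to C3. C2-C7 rises to a double bond, and N4-C2 drops to a single bond. The product is neutral: C3 now bears C1 as a methyl group, and both formal charges are gone.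

Gas phase, electronic energies, barriers from the minimum at the reactant end of the path; the geometries come from B3LYP-D3(BJ)/def2-SVP. At B3LYP/def2-SVP this step's barrier is 38.8 kcal/mol, at B3LYP-D3(BJ)/def2-SVP 38.2 kcal/mol: a move by -0.6 kcal/mol. In its class, 38 steps computed alike, the same change comes to -1.3 kcal/mol in the median and to between -2.1 kcal/mol and -0.4 kcal/mol in eight of ten: this step lies inside that span. A next step of this class computed alike: its barrier at B3LYP/def2-SVP plus the class's median, give or take 0.9 kcal/mol, is what to expect at B3LYP-D3(BJ)/def2-SVP: it held in eight of ten or more of these steps. If nothing is added, this step's barrier at B3LYP/def2-SVP is 0.6 kcal/mol off the one at B3LYP-D3(BJ)/def2-SVP; the sum with the median, 37.5 kcal/mol, is 0.7 kcal/mol off, within the allowance; for this one step adding the median widens the miss. This step is one of the 38 steps counted.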